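In `[C-:3]#[N+:8][CH2:2]CC(F)(F)F` the methylene carbon C2 carries the isocyano group through N8, and C3 is the terminal carbon of that group, with a formal plus charge on N8 and a formal minus charge on C3. Next to C2 stands a second methylene, which bears the trifluoromethyl group. In `[N:8]#[C:3][CH2:2]CC(F)(F)F` C2 is bonded to C3, and the cyano group ends in N8, with no formal charges left. So C2-N8 breaks and C2-C3 forms, and the group stays on the chain through its other end.

As drawn, from left to right, this step is a rearrangement of an isocyanide to a nitrile.

What I want pinned down: how high is the saddle point between these two, and which figure do I mean when I write "the barrier"? Does it move when electronic energy gives way to zero-point energy, enthalpy or free energy? Does it move when the same geometries go to other levels?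

The convention comes next: what follows is electronic energy at ωB97M-V/def2-TZVP on geometries from B3LYP-D3(BJ)/def2-SVP in the gas phase wherever nothing else is named, with each barrier counted from the reactant at its lowest located minimum. The starting figure for everything below is a barrier of 38.1 kcal/mol in electronic energy above the reactant at its lowest located minimum at ωB97M-V/def2-TZVP//B3LYP-D3(BJ)/def2-SVP in the gas phase.

Now the kinds of energy, one at a time. With zero-point energy the saddle point carries a barrier of 36.3 kcal/mol in electronic energy with zero-point energy above the reactant at its lowest located minimum at ωB97M-V/def2-TZVP//B3LYP-D3(BJ)/def2-SVP in the gas phase. For the shift itself, going from electronic energy to electronic energy with zero-point energy at B3LYP-D3(BJ)/def2-SVP in the gas phase lowers the barrier, counted from the reactant at its lowest located minimum, by 1.8 kcal/mol. Enthalpy comes next, with a barrier of 36.3 kcal/mol in enthalpy above the reactant at its lowest located minimum at ωB97M-V/def2-TZVP//B3LYP-D3(BJ)/def2-SVP in the gas phase. Its shift: going from electronic energy to enthalpy at B3LYP-D3(BJ)/def2-SVP in the gas phase lowers the barrier, counted from the reactant at its lowest located minimum, by 1.9 kcal/mol. Then free energy, where the calculation arrives at a barrier of 36.3 kcal/mol in free energy (harmonic, 1 atm) above the reactant at its lowest located minimum at ωB97M-V/def2-TZVP//B3LYP-D3(BJ)/def2-SVP in the gas phase. Here, going from electronic energy to free energy (harmonic, 1 atm) at B3LYP-D3(BJ)/def2-SVP in the gas phase lowers the barrier, counted from the reactant at its lowest located minimum, by 1.8 kcal/mol. Treating the low modes after Grimme brings a barrier of 36.4 kcal/mol in free energy (low modes after Grimme, 1 atm) above the reactant at its lowest located minimum at ωB97M-V/def2-TZVP//B3LYP-D3(BJ)/def2-SVP in the gas phase. The matching shift: going from electronic energy to free energy (low modes after Grimme, 1 atm) at B3LYP-D3(BJ)/def2-SVP in the gas phase lowers the barrier, counted from the reactant at its lowest located minimum, by 1.8 kcal/mol.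

The standard state of a free energy for a dissolved species is the reference concentration at which that free energy is quoted.

Changing the standard state gives a barrier of 36.3 kcal/mol in free energy (harmonic, 1 M) above the reactant at its lowest located minimum at ωB97M-V/def2-TZVP//B3LYP-D3(BJ)/def2-SVP in the gas phase. Alongside it stands a barrier of 36.4 kcal/mol in free energy (low modes after Grimme, 1 M) above the reactant at its lowest located minimum at ωB97M-V/def2-TZVP//B3LYP-D3(BJ)/def2-SVP in the gas phase. For these two, going from electronic energy to free energy (harmonic, 1 M) at B3LYP-D3(BJ)/def2-SVP in the gas phase lowers the barrier, counted from the reactant at its lowest located minimum, by 1.8 kcal/mol, and going from electronic energy to free energy (low modes after Grimme, 1 M) at B3LYP-D3(BJ)/def2-SVP in the gas phase lowers the barrier, counted from the reactant at its lowest located minimum, by 1.8 kcal/mol.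

Now hold the geometries and swap the level: the barrier in electronic energy above the reactant at its lowest located minimum in the gas phase, always with the saddle point and the minima on both sides as optimised at B3LYP-D3(BJ)/def2-SVP, comes to 43.9 kcal/mol at B3LYP-D3(BJ)/def2-SVP, 39.2 kcal/mol at M06-2X/6-311+G(d,p), 44.1 kcal/mol at PBE0-D3(BJ)/def2-SVP, 40.4 kcal/mol at ωB97X-D/6-311+G(d,p) and 38.1 kcal/mol at ωB97M-V/def2-TZVP. Each shift, written out for later use. Set against B3LYP-D3(BJ)/def2-SVP, M06-2X/6-311+G(d,p)//B3LYP-D3(BJ)/def2-SVP lowers the barrier, counted from the reactant at its lowest located minimum, by 4.7 kcal/mol, both in electronic energy in the gas phase. Next on my list, set against B3LYP-D3(BJ)/def2-SVP, ωB97X-D/6-311+G(d,p)//B3LYP-D3(BJ)/def2-SVP lowers the barrier, counted from the reactant at its lowest located minimum, by 3.5 kcal/mol, both in electronic energy in the gas phase. And to close the set, set against B3LYP-D3(BJ)/def2-SVP, PBE0-D3(BJ)/def2-SVP//B3LYP-D3(BJ)/def2-SVP moves the barrier, counted from the reactant at its lowest located minimum, by 0.2 kcal/mol, which counts as about the same, both in electronic energy in the gas phase.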